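A: The forecaster thought first of an acyl shift from carbon to oxygen joined to a ring closure. It pictured the amide carbon going over from the quaternary carbon to the carbonyl oxygen of the carbonic acid ester.

B: Let us put the structures down. The reactant is `C[C:4](C)(O[C:9](O)=[O:2])[C:7](N)=O` and the product is `C[C:4]1(C)O[C@:9]1(O)[O:2][C:7](N)=O`. What can be read from them as drawn?

A: In the reactant C4 carries two methyl groups, the amide carbon C7 and the ester oxygen. That oxygen is bonded to C9, and C9 carries a hydroxyl group and the doubly bonded O2. In the product C4, the ester oxygen and C9 make a ring of three atoms. C4-C9 forms, C7-O2 forms, C4-C7 breaks, and C9-O2 drops to a single bond. The reacting atoms C4, C7, O2 and C9 form a ring of four atoms at the saddle point.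

B: And what did the forecaster make of the cost?

A: The forecaster reasoned that a carbon-carbon bond would have to be given up in a tight four-centred array with nothing strong to push it. It thought the acyl carbon would migrate poorly, and it thought O2 would have to give up its double-bond character as it accepted that carbon. The forecaster argued that the methyl groups and the amide nitrogen would help too little to pay for the small ring and for the lost conjugation of the carbonate. It therefore expected a barrier above the range of ordinary pericyclic reactions.

B: And the geometry?

A: The forecaster expected C4-C7 to be stretched but not yet broken, and it expected C4-C9 to be still long. It reasoned that C7 would have to lean toward O2 before C9 could pyramidalise. With breaking and forming judged evenly advanced, it expected a central transition state.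

B: Then the calculated geometry.

A: The saddle point shows 2.01 Å for C4-C9 and 1.53 Å for C7-O2 and 2.33 Å for C4-C7 at the transition state.

B: How far has each bond come there?

A: A word on definitions: bond orders are Wiberg bond orders in the IAO basis and charges are IAO charges, at B3LYP-D3(BJ)/def2-SVP on the data set's geometries. The calculation gives C4-C9 with a bond order of 0.27 at the transition state and C4-C7 with a bond order of 0.22. For the carbon-oxygen pair it gives C7-O2 with a bond order of 0.68 and C9-O2 with a bond order of 1.16. On the shares of change: C4-C9 stands at 29% of its change in bond order, and C7-O2 stands at 68% of its change in bond order. For the breaking bond, C4-C7 stands at 75% of its change in bond order. Over all of them, on average the three forming and breaking bonds stand at 57% of their change in bond order.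

B: Which comparisons does that allow?

A: C7-O2 is further along than C4-C9 at the transition state. Likewise, at the transition state, C4-C7 is further along than C4-C9. On these shares breaking runs ahead of forming overall, whereas the forecaster had judged the two evenly advanced.

B: Now the energies. What is the convention?

A: For what comes next, the level is B3LYP-D3/TZVP in the gas phase and the energies are given in electronic energy, unless something else is named; a barrier is counted from the reactant as the data set optimised it on its own. The energies are the RGD1 data set's own, at B3LYP-D3/TZVP; the set assigned the saddle point to this reaction with a trained classifier and reports no path followed from it at a DFT level; bond orders and charges are ours, at B3LYP-D3(BJ)/def2-SVP on the data set's geometries.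

B: How high is the climb?

A: The calculation gives a barrier of 98.6 kcal/mol in electronic energy at B3LYP-D3/TZVP in the gas phase (above the reactant as the data set optimised it on its own). Between the two sides it gives a 29.2 kcal/mol reaction energy in electronic energy at B3LYP-D3/TZVP in the gas phase (between the molecules of the two sides, each as the data set optimised it on its own). For the way back it gives a reverse barrier in electronic energy at B3LYP-D3/TZVP in the gas phase (above the product as the data set optimised it on its own) that comes to 69.4 kcal/mol.

B: Then item by item. The barrier?

A: On the barrier: the blind forecast of 68.0 kcal/mol for the barrier in electronic energy at B3LYP-D3/TZVP in the gas phase (above the reactant as the data set optimised it on its own) lies 30.6 kcal/mol under the calculated value.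

B: The two carbon-carbon distances?

A: On the forming bond: the blind forecast of 2.05 Å for C4-C9 at the transition state is 0.04 Å longer than the calculated value and counts as a hit. On the breaking bond: the forecast of 2.15 Å for C4-C7 is 0.18 Å shorter than the calculated value.

B: And the position of the saddle point?

A: On the position: the blind forecast that the transition state would be central holds: the saddle point is central.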